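Study note, starting from what sits at the reacting atoms as drawn: `COC(=O)C[C:1]#[N+:4][S-:9].c1cncc([C:2]#[CH:8])c1>>COC(=O)C[c:1]1[n:4][s:9][cH:8][c:2]1-c1cccnc1`. As drawn, from left to right, this step is a 1,3-dipolar cycloaddition of a nitrile sulfide to an alkyne.

The nitrile sulfide is a chain of three atoms: C1 is triply bonded to N4, and N4 is bonded to S9. N4 carries a formal plus charge and S9 a formal minus charge. On C1 sits a methylene group, and the carbonyl carbon of a methyl ester is attached directly to that methylene. S9 carries no further group. The alkyne has C2 and C8 joined by a triple bond. C2 bears a pyridine ring, attached through a ring carbon meta to the ring nitrogen, and C8 is the terminal carbon, with one hydrogen.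

The product is a single neutral molecule, an isothiazole: a five-membered ring of C1, N4, S9, C8 and C2. Two bonds are new there. C1-C2 forms between the nitrile sulfide carbon and the alkyne carbon that bears the pyridine ring. S9-C8 forms between the sulfur and the alkyne carbon that bears the hydrogen. This pairing puts the methylene arm with its ester and the pyridine ring on neighbouring ring carbons, C1 and C2, and the hydrogen on the ring carbon next to S9. No bond of either reactant is gone from the drawing: C1-N4 and C2-C8 are each drawn as a triple bond on the left and as a ring bond on the right.

The two levels differ in how the energy is computed, not in the structures: the geometries are those of B3LYP-D3(BJ)/def2-SVP; electronic energies in the gas phase are used throughout; reaction energies are differences between the separate, relaxed molecules of the two sides. This step's reaction energy reads -83.9 kcal/mol at B3LYP-D3(BJ)/def2-SVP and -80.7 kcal/mol at B3LYP-D3(BJ)/def2-TZVP; the shift is +3.2 kcal/mol. In this class, with 396 steps counted, the median shift is +3.0 kcal/mol and eight of ten fall between +1.8 kcal/mol and +4.3 kcal/mol; among those counted, this step lies inside that span. On a further step of the class, add 3.0 kcal/mol to the value at B3LYP-D3(BJ)/def2-SVP, and the result estimates that step's reaction energy at B3LYP-D3(BJ)/def2-TZVP, usually to within 1.3 kcal/mol, as far as that span reaches from the median; what the margin covers is the shift's spread among the counted steps, not the error of either level. This step by the rule: -83.9 kcal/mol plus 3.0 kcal/mol comes to -80.9 kcal/mol, against -80.7 kcal/mol at B3LYP-D3(BJ)/def2-TZVP; the difference, 0.2 kcal/mol, is inside the margin.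

How often such an estimate holds was counted on some computed cases of the class; for further cases it may hold less often.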